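`C[C:6]#[N+:4][S-:7].C[C:1]1=[CH:9]CCCC1=O>>C[C:6]1=[N:4][S:7][C@@H:9]2CCCC(=O)[C@:1]12C`

`C[C:6]#[N+:4][S-:7].CO[C:1]1=[CH:9]CCCC1=O>>CO[C@:1]12C(=O)CCC[C@H:9]1[S:7][N:4]=[C:6]2C`

The two reactions shown share their class: either one, taken from left to right as drawn, is a 1,3-dipolar cycloaddition of a nitrile sulfide to an alkene.

The methyl member and the methoxy member start from the same nitrile sulfide, with C6 triple-bonded to N4, N4 bonded to S7, and a methyl group on C6. Beside it stands a six-membered ring ketone whose alkene, C1-C9, has C1 directly next to the ketone carbon. On the right-hand side each member shows one molecule with two rings: the six-membered ring and a new five-membered ring with sulfur and nitrogen in it, the two sharing one bond. The new bonds are C6-C1 and S7-C9, the same two in both members. C1-C9 drops to a single bond, C6-N4 is drawn double where it was triple, and the formal charges on N4 and S7 are gone; no pair of joined atoms is parted. The one thing changed is the group on C1: the methyl member has a methyl group there, the methoxy member a methoxy group, bonded through its oxygen. That group sits on an atom whose bonds change, on both sides of the arrow. On the left-hand side C1 is an alkene carbon; on the right-hand side it carries the group, the ketone carbon, C9 and C6.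

Only the level changes; the reaction energies stay electronic and in the gas phase; reactants and products keep the structures optimised at B3LYP-D3(BJ)/def2-SVP, at whichever level their energy is computed; a reaction energy is, for both members, the difference between the separate, relaxed molecules of the two sides, left-hand side subtracted from right-hand side; two reaction energies within 1.0 kcal/mol of each other are too close to call; otherwise the more negative one is named as the lower.

The methyl member has a reaction energy of -37.3 kcal/mol at B3LYP-D3(BJ)/def2-SVP, the methoxy member one of -34.1 kcal/mol; the difference comes to 3.2 kcal/mol, and the lower value belongs to the methyl member.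

At ωB97M-V/def2-TZVP the methyl member shows a reaction energy of -45.2 kcal/mol, the methoxy member one of -42.1 kcal/mol; the two differ by 3.1 kcal/mol, with the methyl member the lower.

On paper, the methoxy member's reaction forwards and the methyl member's backwards add up to an exchange, whose energy is the methoxy member's reaction energy less the methyl member's.

From B3LYP-D3(BJ)/def2-SVP to ωB97M-V/def2-TZVP, -7.9 kcal/mol is the shift of the methyl member's reaction energy and -8.0 kcal/mol that of the methoxy member's: the difference goes from +3.2 kcal/mol to +3.1 kcal/mol, a change of 0.1 kcal/mol.

In this class, where 1,131 pairs of 621 reactions are counted, by size, reaction energies shift by 7.4 kcal/mol in the median and differences change by 0.5 kcal/mol; eight in ten differences change by no more than 1.1 kcal/mol; a lower member can be named at B3LYP-D3(BJ)/def2-SVP in 879 pairs: at ωB97M-V/def2-TZVP the same member is lower in 798, the other in none, and the call is too close in 81; this pair was itself counted.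

For a pair of the class that was not counted, take the difference at ωB97M-V/def2-TZVP to be its value at B3LYP-D3(BJ)/def2-SVP: within 1.1 kcal/mol of that value eight times out of ten; the ranking is kept in 798 of 879 ranked pairs; one reaction energy alone shifts by 7.4 kcal/mol in the median, at least double the 0.5 kcal/mol of a difference; whether either level is right in itself, these counts do not say.

Carried over unchanged, this pair's difference would be off by 0.1 kcal/mol, within the 1.1 kcal/mol allowed; at B3LYP-D3(BJ)/def2-SVP as at ωB97M-V/def2-TZVP, the lower reaction energy belongs to the methyl member.

How often such an estimate holds was counted on some computed cases of the class; for further cases it may hold less often.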